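`COc1ccc(-[n:5]2[n:1][cH:3][n:6][n:4]2)cc1>>COc1ccc([N-:5][N+:1]#[CH:3])cc1.[N:6]#[N:4]`

`FC(F)(F)[n:5]1[n:1][cH:3][n:6][n:4]1>>FC(F)(F)[N-:5][N+:1]#[CH:3].[N:6]#[N:4]`

The pair shown is made of two reactions of a single class: from left to right as drawn, a loss of dinitrogen from a 2-substituted tetrazole to a nitrile imine each time.

Both the 4-methoxyphenyl member and the trifluoromethyl member start from a five-membered ring of four nitrogen atoms and one carbon atom, read round the ring as N5, N1, C3, N6, N4 and back to N5, with a hydrogen on C3. In each member the right-hand side holds two separate molecules, a nitrile imine and dinitrogen. Two ring bonds are gone there: C3-N6 and N5-N4 break, and the ring is open. N6 and N4, neighbours in the ring, make up the dinitrogen molecule, joined by a triple bond. The other three ring atoms form an open chain running from N5 through N1 to C3, with a triple bond between N1 and C3, a formal positive charge on N1 and a formal negative charge on N5. The one group that is changed is the substituent on N5: a 4-methoxyphenyl group, bonded through a ring carbon, in the 4-methoxyphenyl member, and a trifluoromethyl group, bonded through its carbon, in the trifluoromethyl member. On both sides of each reaction that group stands directly on N5, one of the atoms whose bonds change: in the ring between N1 and N4 on the left-hand side, at the N5 end of the chain on the right-hand side.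

Structures are not part of the comparison: reactants and products are the gas-phase ones in both media; a difference of 1.0 kcal/mol or less is too close to call; above that, the lower reaction energy is the more negative or less positive one; right-hand side less left-hand side, taken between the separate, relaxed molecules of the two sides: that is either member's reaction energy; the level B3LYP-D3(BJ)/def2-SVP and electronic energy are common to the four reaction energies.

Taken in the gas phase, the reaction energy is 22.2 kcal/mol in the 4-methoxyphenyl member's case and 12.6 kcal/mol in the trifluoromethyl member's; the trifluoromethyl member's reaction energy is the lower of the two, by 9.6 kcal/mol.

The reaction energies in a conductor-like polarizable continuum model of acetonitrile are 23.2 kcal/mol (the 4-methoxyphenyl member) and 11.9 kcal/mol (the trifluoromethyl member); the trifluoromethyl member's reaction energy is the lower of the two, by 11.3 kcal/mol.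

Subtracting the 4-methoxyphenyl member's reaction energy from the trifluoromethyl member's gives the energy of a formal exchange: the trifluoromethyl member's reaction forwards, the 4-methoxyphenyl member's backwards.

The shifts from the gas phase to the conductor-like model of acetonitrile are +1.0 kcal/mol (the 4-methoxyphenyl member) and -0.7 kcal/mol (the trifluoromethyl member); the difference between the two changes by 1.7 kcal/mol, from -9.6 kcal/mol to -11.3 kcal/mol.

In this class, where 46 pairs of 46 reactions are counted, the median shift of a reaction energy is 2.2 kcal/mol in size, the median change of a difference 0.6 kcal/mol; eight in ten differences change by 1.6 kcal/mol or less; 29 pairs can be ranked in the gas phase, and in the conductor-like model of acetonitrile the ranking is unchanged in 23, reversed in none and lost, as too close, in 6; this pair is part of that count.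

If a further pair from the class is to be judged, carry the difference in the gas phase over unchanged; eight times out of ten the difference in the conductor-like model of acetonitrile lies within 1.6 kcal/mol of that; in 23 of the 29 ranked pairs the lower member stays the same; single reaction energies are shifted at least twice as much, 2.2 kcal/mol against 0.6 kcal/mol in the median; what is measured is the change of medium, not the error of the continuum model.

Carried over unchanged, this pair's difference would be off by 1.7 kcal/mol, outside the 1.6 kcal/mol allowed; the trifluoromethyl member stays the lower member, in the gas phase and in the conductor-like model of acetonitrile.

How often such an estimate holds was counted on some computed cases of the class; for further cases it may hold less often.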